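The structures as drawn carry a single substituent: an acetoxy group, joined through its ester oxygen to one carbon of a four-membered carbocycle, while every other ring position bears hydrogen alone. The step is drawn as `CC(=O)O[C:2]1=[CH:4][CH2:9][CH2:6]1>>CC(=O)O[C:2]([CH:4]=[CH2:9])=[CH2:6]`. The step drawn here, read from left to right, is an electrocyclic ring opening of a cyclobutene.

In the reactant, C2 and C4 are the two carbons of the ring double bond. C2 bears the acetoxy group and has no hydrogen, and C4 bears one hydrogen. C9 and C6 are the two methylene carbons of the ring, each with two hydrogens; C9 is joined to C4, and C6 is joined to C2. The single bond C9-C6 lies opposite the double bond in the ring. The acetoxy group thus stands on a reacting atom itself, C2, one bond away from C6, an end of C9-C6, and one bond away from C4. The carbonyl carbon of the ester and its methyl group lie outside the reacting atoms, and the carbon-oxygen bond at C2 is the same on both sides of the arrow. Neither structure carries a formal charge, and each side holds one molecule with the same atoms. C9-C6 breaks, and the ring is lost. C9-C4 rises to a double bond, C2-C6 rises to a double bond, and C4-C2 drops to a single bond. New in the open chain are two double bonds joined through C4-C2: C9 and C6 are now methylene ends, C4 bears its one hydrogen, and C2 bears the acetoxy group.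

On geometries from B3LYP-D3(BJ)/def2-SVP throughout: electronic energies in the gas phase, with barriers from the reactant at its lowest located minimum. From M06-2X/def2-TZVP to ωB97M-V/def2-TZVP this step's barrier goes from 38.6 kcal/mol to 38.4 kcal/mol: by -0.2 kcal/mol. Of its class 208 steps are computed alike: for them that move has a median of +0.3 kcal/mol, and eight of ten lie between 0.0 kcal/mol and +0.9 kcal/mol: this step lies under the lower end of that span. A small median move, +0.3 kcal/mol: on a next step of this class computed alike allow for 0.6 kcal/mol around the barrier at M06-2X/def2-TZVP with the median added: so near the sum came to the barrier at ωB97M-V/def2-TZVP in eight of ten or more of these steps. This step's own sum, 38.9 kcal/mol, misses its barrier at ωB97M-V/def2-TZVP by 0.5 kcal/mol: within the allowance.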